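On the board we have an open chain: an imine carbon carrying an aldehyde group on one side and a methylene group on the other, the methylene joined to an amide-type carbonyl whose nitrogen bears a terminal methylene imine. The whole step is `[H]/N=C(/[CH:7]=[O:8])[CH2:2][C:3](=O)[N:9]=C>>[H]/N=C1/[C@H:7]([OH:8])[N+:9](=C)[C:3]([O-])=[CH:2]1`. A five-membered ring closes and a hydrogen changes its place: C7-N9 forms, O8-H2 forms, C2-H2 breaks.

In the order reactant end of the path, transition state, product end, the bonds that change have these Wiberg orders (IAO basis, at B3LYP-D3(BJ)/def2-SVP): C7-N9 0.00, 0.23, 0.91; O8-H2 0.01, 0.50, 0.78; C2-H2 0.91, 0.31, 0.00; C3-N9 1.08, 0.90, 0.77; C7-O8 1.90, 1.54, 1.03; C2-C3 0.94, 1.17, 1.34. Besides these, the bond from C3 to its carbonyl oxygen drops from double to single as drawn, leaving that oxygen negatively charged.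

C2-H2 is a bond of the methylene group between the imine carbon and the carbonyl carbon, and C7-N9 joins the aldehyde carbon to the acyl nitrogen. In the calculation, among the bonds that form or break the one furthest along at the transition state is C2-H2, which breaks, at 67% of its change in bond order; the one least far along is C7-N9, which forms, at 25%.

In e, and once more in the order reactant end of the path, transition state, product end, the named atoms bear these IAO charges, at B3LYP-D3(BJ)/def2-SVP: N9 -0.25, -0.27, -0.03; C7 0.25, 0.27, 0.18; O8 -0.37, -0.35, -0.53; H2 0.17, 0.29, 0.35; C2 -0.33, -0.43, -0.35; C3 0.45, 0.41, 0.37.

H2 is the methylene hydrogen that ends on the aldehyde oxygen O8 as a hydroxyl hydrogen. We read from the computed charges that on the way to the transition state H2 has become more positive by 0.12 e: the largest such shift among the named atoms.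

Taken together, the named atoms bear more charge, whatever its sign, at the transition state than at either end of the path.

Most of the shift in charge on the named atoms comes after the transition state.

H2 sits between its carbon C2 and its oxygen O8, with both of its changing bonds ending at it. Added up over the changing bonds that end at one atom, the Wiberg orders at the reactant end of the path, at the transition state and at the product end come to: H2 (O8-H2 and C2-H2): 0.92, 0.81, 0.78, at the transition state neither lowest nor highest by as much as 0.10.

The reacting atoms, from the methylene carbon through the carbonyl carbon, the nitrogen, the aldehyde carbon and its oxygen to H2, form a ring of six atoms at the transition state, and for this passage the calculation gives a barrier of 45.3 kcal/mol in electronic energy above the minimum at the reactant end of the path at ωB97M-V/def2-TZVP//B3LYP-D3(BJ)/def2-SVP in the gas phase.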